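`FC(F)(F)[C:7]1=[CH:4][CH2:9][N:5]=[N:2][C@@H:3]1c1ccccc1`

C9-N5 and C3-N2 are the two bonds that have to break in `FC(F)(F)[C:7]1=[CH:4][CH2:9][N:5]=[N:2][C@@H:3]1c1ccccc1>>FC(F)(F)/[C:7]([CH:4]=[CH2:9])=[CH:3]/c1ccccc1.[N:5]#[N:2]`. No pair of atoms is joined on the product side that was apart on the reactant side.

The step drawn here, read from left to right, is a retro-Diels-Alder loss of dinitrogen from a 3,6-dihydropyridazine to a diene.

What is the molecule on the left? It is one neutral six-membered ring with two adjacent nitrogen atoms. Its ring atoms, in sequence, are C3, N2, N5, C9, C4 and C7, and C7 closes back onto C3. The ring holds two double bonds as drawn: N2-N5 and C4-C7.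

What sits at the reacting atoms? C3 carries one hydrogen and a phenyl group, and it is a stereocentre as drawn. C7 carries the trifluoromethyl group. C4 carries one hydrogen, and C9 carries two.

What stands on the right? There are two separate molecules. The smaller one is dinitrogen, made up of N2 and N5, and N2-N5 rises to a triple bond.

The larger one is an open-chain diene, with the carbon chain C9, C4, C7, C3. C9-C4 rises to a double bond, and C3-C7 rises to a double bond. C4-C7 drops to a single bond.

How is the diene drawn at its ends? C9 is now a terminal methylene carbon. C3 has three neighbours on the product side and is no stereocentre there. Across C3-C7, the drawing places the phenyl group and the trifluoromethyl group on opposite sides.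

The energies are electronic, in the gas phase; reaction energies are differences between the separate, relaxed molecules of the two sides; one set of geometries, optimised at B3LYP-D3(BJ)/def2-SVP, serves both levels. At B3LYP-D3(BJ)/def2-SVP this step's reaction energy is -32.2 kcal/mol; at B3LYP-D3(BJ)/def2-TZVP it is -38.6 kcal/mol: the reaction energy shifts by -6.4 kcal/mol. In this class, with 345 steps counted, the median shift is -6.1 kcal/mol, with eight of ten between -6.6 kcal/mol and -5.5 kcal/mol; this step, one of those counted, lies inside that span. For a further step in this class, the class's rule gives its reaction energy at B3LYP-D3(BJ)/def2-TZVP as the one at B3LYP-D3(BJ)/def2-SVP less 6.1 kcal/mol, usually to within 0.6 kcal/mol, as far as that span reaches from the median; the margin is on the shift between the two levels alone, not on how accurate either level is. On this step: -32.2 kcal/mol less 6.1 kcal/mol gives -38.3 kcal/mol, where B3LYP-D3(BJ)/def2-TZVP gives -38.6 kcal/mol, a gap of 0.3 kcal/mol, inside the margin.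

How often such an estimate holds was counted on some computed cases of the class; for further cases it may hold less often.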